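Question: which bonds does this step change, and how far does its barrier depend on the kind of calculation? The diene `C[c:1]1o[c:3](C)[cH:5][cH:6]1` is a furan with a methyl group on each of C1 and C3, the two ring carbons bonded to the oxygen. The thiocarbonyl partner `C[C:2](C1CC1)=[S:9]` has a methyl group and a cyclopropyl group on C2, which is doubly bonded to S9. The reaction as drawn is `C[c:1]1o[c:3](C)[cH:5][cH:6]1.C[C:2](C1CC1)=[S:9]>>C[C@:1]12O[C@:3](C)([CH:5]=[CH:6]1)[S:9][C@@:2]2(C)C1CC1`. As drawn, from left to right, this step is a hetero-Diels-Alder reaction of a diene with a thiocarbonyl compound. C1 and C3 are the diene's two ends, and C2 and S9 are the two atoms that add across them. C1-C2 forms between the ring carbon and the thiocarbonyl carbon, and C3-S9 forms between the other ring carbon and the sulfur. C1-C6 and C5-C3 each drop to a single bond, C6-C5 rises to a double bond, and C2-S9 drops to a single bond. New in the product `C[C@:3]12[CH:5]=[CH:6][C@:1](C)(O1)[C@:2](C)(C1CC1)[S:9]2` is a six-membered ring of C1, C2, S9, C3, C5 and C6, spanned by the oxygen between C1 and C3. C1, C2 and C3 are now saturated carbons, and each bears a methyl group; C2 also bears the cyclopropyl group. Both barriers are electronic energies in the gas phase, counted from the separated molecules, on geometries from B3LYP-D3(BJ)/def2-SVP. +3.1 kcal/mol: by so much this step's barrier moves from B3LYP-D3(BJ)/def2-SVP, 10.7 kcal/mol, to ωB97M-V/def2-TZVP, 13.8 kcal/mol. The median move among 148 steps of its class computed alike is +6.1 kcal/mol; between +3.9 kcal/mol and +7.2 kcal/mol fall eight of ten moves: this step lies under the lower end of that span. On a next step computed alike the B3LYP-D3(BJ)/def2-SVP barrier and the class's median together estimate the barrier that ωB97M-V/def2-TZVP would give, allowance 2.2 kcal/mol: the sum lay that near in eight of ten or more of the steps counted. With nothing added this step's barriers at B3LYP-D3(BJ)/def2-SVP and at ωB97M-V/def2-TZVP lie 3.1 kcal/mol apart; the sum comes to 16.8 kcal/mol with the median, 3.0 kcal/mol away: outside the allowance. This step is one of the 148 steps counted.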